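`[CH:5]#[N+:6][O-:9].C[C:3](C)=[CH2:2]`

Two methyl groups sit on C3 of the alkene, two hydrogens on its other carbon, C2, and one hydrogen on C5 of the nitrile oxide: `[CH:5]#[N+:6][O-:9].C[C:3](C)=[CH2:2]>>C[C:3]1(C)[CH:5]=[N:6][O:9][CH2:2]1`. As drawn, from left to right, this step is a 1,3-dipolar cycloaddition of a nitrile oxide to an alkene. In the nitrile oxide, C5 is joined to N6 by a triple bond and N6 to O9 by a single bond; N6 carries a formal positive charge and O9 a formal negative charge. This molecule has four atoms and no further substituent, and C5 and O9 are the two ends of its chain of three heavy atoms. In the alkene, C3 and C2 share a double bond, and C3 bears no hydrogen: its other two neighbours are the methyl carbons. Each end of the chain takes one carbon of the alkene. C5 joins C3, and C5-C3 forms, a new bond between two carbons. O9 joins C2, and O9-C2 forms, a new bond between oxygen and carbon. Two bonds form in this step. In the same step C3-C2 drops to a single bond and C5-N6 drops to a double bond. N6-O9 is drawn as a single bond on both sides of the arrow. The hydrogen on C5, the two hydrogens on C2 and the two methyl groups on C3 remain on their atoms, no atom leaves, and every atom of both molecules appears in the one product. New in the product is a five-membered ring of C3, C5, N6, O9 and C2, with no formal charge on any atom: C3 now bears four carbons, C5 a hydrogen and a double bond to N6, and O9 single bonds to N6 and C2. Counted from the separated molecules; in this class two molecules meet at the saddle point; all at B3LYP-D3(BJ)/def2-SVP, geometries and harmonic frequencies too, as ideal gases at 298.15 K and 1 atm each. A Gibbs free energy of activation adds to the electronic barrier the changes in zero-point energy, thermal enthalpy and, times minus the temperature, entropy. A correction of +12.0 kcal/mol leads from 14.1 kcal/mol in electronic energy to 26.1 kcal/mol in free energy. Two molecules become one unit at the saddle point, so free motion turns into vibration: the entropy term alone comes to +11.6 kcal/mol. 1,460 reactions of the class are counted: their median correction is +13.2 kcal/mol, and four of five run from +11.6 kcal/mol to +14.5 kcal/mol; here it lies inside that range. Among these reactions a correction of +13.2 kcal/mol brought the electronic barrier to the one in free energy, within a margin of 1.6 kcal/mol, in at least four cases in five. Here: 27.3 kcal/mol by the sum, 26.1 kcal/mol by the calculation: 1.2 kcal/mol apart, inside the margin.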